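Before any calculation, a forecaster has only a drawing. Here it saw the two structures, the bonds that change, the level and the medium, and it saw no number of the calculation: no energy, no length, no orbital. The step under discussion is drawn as `[CH:1]#[N+:2][CH2-:6].CC(C)C[CH:7]=[C:4](C)C>>CC(C)C[C@@H:7]1[CH2:6][N:2]=[CH:1][C:4]1(C)C`. As drawn, from left to right, this step is a 1,3-dipolar cycloaddition of a nitrile ylide to an alkene. Partner A is `[CH:1]#[N+:2][CH2-:6]`, which bears C1, N2 and C6, and partner B is `C[C:4](C)=[CH:7]CC(C)C`, which bears C4 and C7.

In partner A, the terminal carbon C1 carries one hydrogen and a triple bond to N2, which bears the formal positive charge. N2 is joined to the methylene carbon C6, which bears the formal negative charge. In partner B, a double bond joins C7, which carries one hydrogen and a branched four-carbon chain, to C4, which carries two methyl groups. As drawn, C1-C4 and C6-C7 form, C1-N2 drops to a double bond, and C4-C7 drops to a single bond. The product as drawn has a five-membered ring that holds one nitrogen atom and one carbon-nitrogen double bond.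

From this drawing the forecaster reasoned toward a barrier. It reasoned that the ylide would act as a strongly nucleophilic partner and would donate into the empty orbital of the alkene. The forecaster expected the three alkyl substituents to raise that accepting orbital and widen the gap. It expected the barrier to be noticeably higher than for an unsubstituted alkene. Against that, the forecaster expected the ring closure to release a great deal of energy. It inferred that the step should be strongly exothermic and that the transition state should sit early with both forming bonds still long. The forecaster judged these effects against each other and fixed a figure for the barrier above the complex.

For the lengths, the forecaster pictured C6 as the nucleophilic end of the dipole, probably mistakenly, since in this nitrile ylide that end is usually taken to be C1. It expected C6 to attack C7, which it took for the more electrophilic alkene carbon, probably also mistakenly, since the usual polarity gives that role to the more substituted C4. In the forecaster's picture, that attack should make C6-C7 the shorter and more developed bond. The forecaster expected C1-C4 to be the longer and less developed bond. The forecaster assigned a length to each of the two and judged the geometry early rather than central.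

The calculation takes up these items in turn, beginning with the height of the climb. The setting, unless another is named: electronic energy, PBE0-D3(BJ)/def2-TZVP//B3LYP-D3(BJ)/def2-SVP, the gas phase, with a barrier measured from the complex of the two partners. Keeping the structures of the saddle point and of the minima on both sides as B3LYP-D3(BJ)/def2-SVP gave them, the barrier in electronic energy above the complex of the two partners in the gas phase is 14.3 kcal/mol at B3LYP-D3(BJ)/def2-SVP, 15.1 kcal/mol at M06-2X/6-311+G(d,p), 15.8 kcal/mol at ωB97M-V/def2-TZVP, 16.5 kcal/mol at ωB97X-D/6-311+G(d,p) and 13.7 kcal/mol at PBE0-D3(BJ)/def2-TZVP. The blind forecast of 15.0 kcal/mol for the barrier in electronic energy above the complex of the two partners at PBE0-D3(BJ)/def2-TZVP//B3LYP-D3(BJ)/def2-SVP in the gas phase lies 1.3 kcal/mol over the calculated value and counts as a hit.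

A continuum medium is a further variable. At B3LYP-D3(BJ)/def2-SVP, in electronic energy, the SMD (solvation model based on density) continuum model of toluene in place of the gas phase raises the barrier, counted from the separated molecules, by 1.4 kcal/mol. At B3LYP-D3(BJ)/def2-SVP, in electronic energy, the SMD (solvation model based on density) continuum model of acetonitrile in place of the gas phase raises the barrier, counted from the separated molecules, by 2.4 kcal/mol. The overall balance of the step is a reaction energy that comes to -68.4 kcal/mol between the minima at the two ends of the path, in electronic energy at PBE0-D3(BJ)/def2-TZVP//B3LYP-D3(BJ)/def2-SVP in the gas phase.

The saddle point itself comes next. The optimised structure has C1-C4 measuring 2.38 Å at the transition state. The forecast of 2.60 Å for C1-C4 is 0.22 Å longer than the calculated value. The other forming bond appears with C6-C7 measuring 2.47 Å. The forecast of 2.25 Å for C6-C7 is 0.22 Å shorter than the calculated value. Side by side, C6-C7 at the transition state, 2.47 Å, is longer than C1-C4, 2.38 Å. The forecast that C6-C7 would be the shorter bond does not hold. The closed ring carries C1-C4 measuring 1.52 Å at the product end of the path and C6-C7 measuring 1.55 Å.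

Lengths are one measure of the saddle point. A further measure is the bond order, and here bond orders are Wiberg bond orders in the IAO basis and charges are IAO charges, at B3LYP-D3(BJ)/def2-SVP. For the two new bonds, the bond order of C1-C4 at the transition state, 0.24, and that of C6-C7, 0.25, are about the same. Within the partners, the structure shows a bond order of 1.60 for C4-C7 at the transition state and a bond order of 1.44 for N2-C6. C1-C4 stands at 25% of its change in bond order, and C6-C7 stands at 26% of its change in bond order. On average the two forming bonds stand at 25% of their change in bond order. At the transition state, C6-C7 and C1-C4 are about equally far along. Along the path the bonds change in one stage. As to its position on the path, the blind forecast that the transition state would be early holds: the saddle point is early.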